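`Cl[C:1]#[N+:9][O-:2].C[N:8]=[CH2:4]`

The question is what a chloro group in place of the hydrogen on C1 does to the addition of the imine `[CH2:4]=[N:8]C` across the C1-N9-O2 unit. The bonds change in a ring of five atoms: C1, N9, O2, C4 and N8. In the chloro member the step is drawn `Cl[C:1]#[N+:9][O-:2].C[N:8]=[CH2:4]>>C[N:8]1[C:1](Cl)=[N:9][O:2][CH2:4]1`, and in the hydrogen member `[CH:1]#[N+:9][O-:2].C[N:8]=[CH2:4]>>C[N:8]1[CH:1]=[N:9][O:2][CH2:4]1`. Two bonds form, C1-N8 and O2-C4, and they close that ring. N8-C4 drops to a single bond, and C1-N9, drawn triple in the reactant, stands double in the product. The methyl group stays on N8 throughout.

The two reactions differ in one group and in nothing else. That group sits directly on C1, an atom that gains a bond in the step, and it stays there in the product, bonded to the ring between N8 and N9. O2, the other end of the unit, lies two bonds away from C1, through N9. What does the group do to the barrier? What happens at C1-N8, the new bond on its own atom? What happens at O2-C4, at the other end of the unit? And where does each step end?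

The barrier comes first, and with it the convention for all energies: energies are given in electronic energy at ωB97M-V/def2-TZVP//B3LYP-D3(BJ)/def2-SVP in the gas phase and a barrier is counted from the separated molecules, unless something else is named. Going from the hydrogen member to the chloro member lowers the barrier in electronic energy above the separated molecules at ωB97M-V/def2-TZVP//B3LYP-D3(BJ)/def2-SVP in the gas phase by 5.6 kcal/mol, from 13.5 kcal/mol to 7.9 kcal/mol.

Now the transition states, taken bond by bond. By bond order is meant the Wiberg bond order in the IAO basis, at B3LYP-D3(BJ)/def2-SVP. The chloro group stands on C1. The bond to ask about next is C1-N8, between that carbon and the imine nitrogen. C1-N8 has made 30% of its change in bond order at the transition state of the hydrogen member, and C1-N8 has made 25% of its change in bond order at the transition state of the chloro member.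

The other new bond is O2-C4, between the oxygen and the methylene end of the imine. How far has it come in each member, and how evenly do the two new bonds share the change? The two members are about the same in the mean share of their change in bond order that the two forming bonds have made, the share of its change in bond order that O2-C4 has made and the synchronicity, all at the transition state. As for the place on the path, the transition state is early in both members.

The last question concerns the end of the step. The products are `C[N:8]1[CH2:4][O:2][N:9]=[C:1]1Cl`, with the chloro group on C1, and `CN1C=NOC1`, with hydrogen there. The reaction energy in electronic energy between the separate, relaxed molecules of the two sides at ωB97M-V/def2-TZVP//B3LYP-D3(BJ)/def2-SVP in the gas phase for the chloro member, -55.8 kcal/mol, is lower than that for the hydrogen member, -45.0 kcal/mol.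

The method behind the geometries has its own pair of barriers, to be set beside the pair given above. The barrier in electronic energy above the separated molecules at B3LYP-D3(BJ)/def2-SVP in the gas phase for the chloro member, 3.5 kcal/mol, is lower than that for the hydrogen member, 9.5 kcal/mol.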